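How high is the barrier of the step `[H]/[C-:3]=[N+:6](C)/[C:9](O)=N\C>>C/N=[C:9](O)\[CH:3]=[N:6]\C`, and where does that barrier stand among the steps of its class? C9-C3 has to be made and C9-N6 has to be broken. The steps classed with this one are steps that start from one molecule, taken from a public data set and computed anew; they share one pattern of bonds with it: a carbon-carbon bond forms and a carbon-nitrogen bond breaks. Membership goes by the changing bonds and by which of them share an atom, not by what else the molecule bears; the largest member has 10 non-hydrogen atoms. The reactant is an open chain of seven non-hydrogen atoms, neutral overall, with two formal charges drawn in it. C3 is a terminal carbon: it bears one hydrogen and the negative charge, and it is doubly bonded to N6. N6 bears the positive charge and a methyl group, and its third neighbour is C9. C9 bears a hydroxyl group and a double bond to a second nitrogen, which carries the other methyl group. The three reacting atoms stand in a row in the reactant, C3, N6, C9, with N6 in the middle. C9 changes its partner from N6 to C3, a neighbour of the atom it leaves, and takes its hydroxyl group and the second nitrogen with it. In the product C3 stands in the middle of the row, between N6 and C9: the new bond joins two carbons, C3 bears C9 and its hydrogen, N6 is left with its methyl group and its double bond to C3, and neither atom carries a formal charge. Counted from the minimum at the reactant end of the path: electronic energies, gas phase, geometries from B3LYP-D3(BJ)/def2-SVP throughout. At B3LYP/def2-SVP this step's barrier is 35.1 kcal/mol, at B3LYP-D3(BJ)/def2-SVP 35.2 kcal/mol: a move by +0.1 kcal/mol. In its class, 155 steps computed alike, the same change comes to +0.3 kcal/mol in the median and to between -0.3 kcal/mol and +0.8 kcal/mol in eight of ten: this step lies inside that span. The class's median move is small, +0.3 kcal/mol, so it is the allowance that counts; take the barrier at B3LYP/def2-SVP of a next step computed alike and add the median of its class; the barrier at B3LYP-D3(BJ)/def2-SVP should lie within 0.6 kcal/mol of that: of the steps counted, eight of ten or more bear that out. If nothing is added, this step's barrier at B3LYP/def2-SVP is 0.1 kcal/mol off the one at B3LYP-D3(BJ)/def2-SVP; with the median added the sum reads 35.4 kcal/mol and misses by 0.2 kcal/mol: within the allowance; for this one step adding the median widens the miss. This step belongs to the 155 steps counted.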